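The forecaster thought of two neutral partners becoming a quaternary ammonium cation and a bromide anion on seeing `C(c1cccc(n1)C)[N:8](C[C@@H]1NCc2ccccc2C1)CCCCN.C([CH2:7][Br:3])=C>>C=C[CH2:7][N@+:8](CCCCN)(Cc1cccc(C)n1)C[C@H]1Cc2ccccc2CN1.[Br-:3]`. It reasoned that N8 would attack C7 from the back and that bromide would leave.

I check the drawing for myself. N8 bears three carbon arms: the pyridylmethyl group, the aminobutyl chain and a methylene on the ring. The substrate also holds a primary amine at the end of the butyl chain and a secondary amine in its ring. C7 is the methylene carbon of the allyl bromide, joined to the vinyl group and to Br3. Two bonds change: N8-C7 forms and C7-Br3 breaks. In the product N8 bears four carbon arms and a positive charge, and Br3 is a bromide ion. What happens here is a substitution of halide by a tertiary amine.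

Now the forecaster's weighing. It reasoned that the separating charges would have nothing around them to ease them. It expected this to push the barrier up. It thought the allylic carbon a good electrophile and bromide a good leaving group. It argued that both would moderate the barrier. The forecaster judged that the terminal amine and the ring amine hydrogen could reach towards the departing bromide. It expected that contact to help the transition state more than the reactants. The forecaster concluded with one value for the barrier.

Then the bonds. The forecaster pictured a late, charge-separated transition state. It expected C7-Br3 to be clearly stretched. It also expected N8-C7 to be somewhat longer than a normal ammonium bond.

I have the reasoning. Now I test it, one item at a time.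

The source of both geometries and energies is OrbMol v2 (a neural network potential). For this step, barriers count from the complex of both partners, in gas-phase electronic energy, where nothing else is named.

I take the height of the step. The computation gives a 28.8 kcal/mol barrier. The blind guess of 17.0 kcal/mol for the barrier was 11.8 kcal/mol too low. A single starting conformer underlies the barrier.

Next, the geometry at the carbon. I read an angle N8-C7-Br3 of 161° at the saddle.

I need one convention before I go on. GFN2-xTB provided the Wiberg bond orders and the charges. I stay with the saddle point and look at both bonds. It has N8-C7 with a bond order of 0.36 at the saddle and C7-Br3 with a bond order of 0.41.

Now the lengths, and I begin with the bond that breaks. The calculation shows C7-Br3 at 1.97 Å at the reactant end and a C7-Br3 distance of 2.62 Å at the transition state. The forecast of 2.50 Å for C7-Br3 proved 0.12 Å too short.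

One bond remains, the one that forms. The computed structures show N8-C7 measuring 1.52 Å at the path's product end and an N8-C7 distance of 2.00 Å in the transition structure. The guess of 2.10 Å for N8-C7 lay 0.10 Å too long. The potential was trained to match ωB97M-V with def2-TZVPD.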